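We start at the board with the step as drawn: `N[CH:9](O)[CH2:5][OH:3]>>N[CH2:9]O.[O:3]=[CH2:5]`. The forecaster thought of this as a unimolecular fragmentation, the reverse of inserting a carbonyl group into a bond between carbon and hydrogen. Let us read the drawing slowly before we go on. C9 carries an amino group and a hydroxyl group and is joined to C5, and C5 bears O3, which bears H3. Two bonds break, C9-C5 and O3-H3, and one forms, C9-H3, and C5-O3 rises to a double bond. The reacting atoms C9, C5, O3 and H3 form a ring of four atoms at the transition state.

Now let us follow the line of thought from these structures. The forecaster reasoned that a four-centre hydrogen transfer would be orbitally disfavoured, and that the barrier would stand above anything a six-centre process would need. It argued that the amino and hydroxyl groups on C9 would soften this. It reasoned that C9 would pass through a partly carbene-like or carbocation-like state as it exchanged C5 for hydrogen, and that lone-pair donation from those two groups would stabilise that state. The forecaster concluded that the barrier would lie noticeably below that of an unsubstituted four-centre fragmentation. The forecaster reasoned that trading C9-C5 and O3-H3 for C9-H3 and extra C5-O3 bonding would be roughly thermoneutral or mildly endothermic, and that the transition state would therefore be central. It reasoned that H3 would sit roughly midway between C9 and O3, slightly closer to the atom it was leaving.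

We go now to the calculation, and we begin with the energy of the climb. One convention goes on the board before any number: what follows is electronic energy at ωB97M-V/def2-TZVP on geometries from B3LYP-D3(BJ)/def2-SVP in the gas phase wherever nothing else is named, with each barrier counted from the minimum at the reactant end of the path. The height of the climb comes out as a 98.3 kcal/mol barrier in electronic energy above the minimum at the reactant end of the path at ωB97M-V/def2-TZVP//B3LYP-D3(BJ)/def2-SVP in the gas phase. The blind forecast of 55.0 kcal/mol for the barrier in electronic energy above the minimum at the reactant end of the path at ωB97M-V/def2-TZVP//B3LYP-D3(BJ)/def2-SVP in the gas phase was 43.3 kcal/mol too low.

We turn to the two distances around the moving hydrogen. For the bond that forms, the optimised geometry has C9-H3 measuring 1.11 Å at the product end of the path and C9-H3 measuring 1.45 Å at the transition state. The forecast of 1.35 Å for C9-H3 was 0.10 Å too short, which counts as a hit. On the oxygen side we write up O3-H3 measuring 0.97 Å at the reactant end of the path and O3-H3 measuring 1.36 Å at the transition state. As for this second distance, the forecast of 1.30 Å for O3-H3 was 0.06 Å too short, which counts as a hit.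

The bond between the two carbons has its own pair of numbers, C9-C5 measuring 1.53 Å at the reactant end of the path and C9-C5 measuring 1.96 Å at the transition state. The motion that carries the system over the top has a single imaginary frequency of 1908i cm-1. How is that motion shared out among the bonds? C9-H3 makes up 52% of the stretching of the three forming and breaking bonds in the imaginary mode, and O3-H3 makes up 47% of the stretching of the three forming and breaking bonds in the imaginary mode. C9-C5 makes up 1% of the stretching of the three forming and breaking bonds in the imaginary mode. Across the whole path, along the path the bonds change in one stage.

Next we ask how far each bond has come, and for that we need one more convention: by bond order is meant the Wiberg bond order in the IAO basis, by charge the IAO charge, at B3LYP-D3(BJ)/def2-SVP. Charges go up on the board next. For the moving atom the calculation has H3 with a charge of 0.34 e at the reactant end of the path and H3 with a charge of 0.37 e at the transition state. Its neighbour on the drawing has O3 with a charge of -0.53 e at the reactant end of the path and O3 with a charge of -0.63 e at the transition state.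

Then come the bond orders, all taken at one point of the path. We write up a bond order of 0.20 for C9-H3, a bond order of 0.22 for O3-H3 and a bond order of 0.45 for C9-C5. Beside them goes a bond order of 1.11 for C5-O3. Now we set these against the two ends of the path. C9-H3 stands at 22% of its change in bond order, and O3-H3 stands at 74% of its change in bond order. C9-C5 stands at 54% of its change in bond order. On average the three forming and breaking bonds stand at 50% of their change in bond order. Now the look of the structure as a whole: the blind forecast that the transition state would be central holds: this is a central transition state.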